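In `CC(=O)[C:6]([C:7](C)=[CH2:4])=[N+:8]=[N-:1]>>CC(=O)[C:6]1=[C:7](C)[CH2:4][N:1]=[N:8]1` the new bond is C4-N1, and C4-C7 drops to a single bond. As drawn, from left to right, this step is a 1,5-electrocyclisation of a vinyldiazo compound to a 3H-pyrazole. One molecule stands on each side of the arrow. The reactant is an open chain: C6 is the diazo carbon, N8 the inner nitrogen with the formal positive charge, N1 the terminal nitrogen with the formal negative charge, and C4 the methylene end of the alkene. The product is a neutral molecule in which the new bond closes a five-membered ring of C6, C7, C4, N1 and N8. C7-C6 rises to a double bond. The double bond from the diazo carbon to the inner nitrogen is drawn single in the product, and both formal charges are gone. C6 carries an acetyl group, and C7 carries a methyl group. A reaction energy here is the product side's energy less the reactant side's, taken between the reactant and the product, each at its lowest located minimum; in this class one molecule becomes another; the level is B3LYP-D3(BJ)/def2-SVP in the gas phase, for geometries and harmonic frequencies too; each species counts as an ideal gas at 1 atm, 298.15 K. The correction of this step is +1.1 kcal/mol: its reaction energy is -5.7 kcal/mol in electronic energy and -4.6 kcal/mol in free energy. The number of molecules stays the same, so translation and nearly all rotation carry over: the entropy term alone comes to +0.9 kcal/mol; the remaining +0.2 kcal/mol of the correction comes from zero-point energy and thermal enthalpy. For the 14,077 computed steps of whatever class in which one molecule becomes another, the largest with 26 non-hydrogen atoms, the median of the corrections is 0.0 kcal/mol and four in five fall between -1.7 kcal/mol and +2.8 kcal/mol; for any such step of a class not counted here the electronic reaction energy stands as the estimate; margin 2.8 kcal/mol. Among 97 counted steps of this class the median correction is +1.8 kcal/mol; +1.0 kcal/mol to +2.4 kcal/mol holds four in five; this step's own correction lies inside that range. With the class known, add 1.8 kcal/mol to a further step's electronic reaction energy to get the one in free energy, with a margin of 0.8 kcal/mol (how far that range reaches from its median); it is the correction's spread that the margin measures: how accurate the reaction energy is at this level is another matter. On this step the coarser rule adds nothing: -5.7 kcal/mol against -4.6 kcal/mol computed, 1.1 kcal/mol apart, inside the coarser rule's margin of 2.8 kcal/mol. By the class's median, -5.7 kcal/mol plus 1.8 kcal/mol, the estimate for this step is -3.9 kcal/mol: a gap of 0.7 kcal/mol to the computed -4.6 kcal/mol, inside the class's margin of 0.8 kcal/mol; on this step the class's rule is the closer of the two.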